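`CO[C:6]1=[C:3](C=O)[C@H:5]2CC[C@@H:4]1[C:2]2=[O:8]>>CO[C:6]1=[CH:4]CC[CH:5]=[C:3]1C=O.[C-:2]#[O+:8]`

`CO[C:6]1=[C:3](c2ccoc2)[C@@H:5]2CC[C@H:4]1[C:2]2=[O:8]>>CO[C:6]1=[CH:4]CC[CH:5]=[C:3]1c1ccoc1.[C-:2]#[O+:8]`

The pair shown is made of two reactions of a single class: each time, from left to right as drawn, a cheletropic loss of carbon monoxide from a cyclic ketone to a diene.

The two structures differ in one group on C3: a formyl group in the formyl member, a 3-furyl group in the 3-furyl member. On the left-hand side of each reaction stands one molecule, a six-membered carbon ring with C4 and C5 both bonded to the carbonyl carbon C2, which bridges the ring and carries O8. That ring runs from C3 to C5, through two methylene carbons to C4, then to C6 and back to C3. On the right-hand side stand two molecules: a six-membered ring diene and carbon monoxide, made up of C2 and O8. The bonds C5-C2 and C4-C2 break in both members, so C2 is bonded to no ring atom on the right-hand side, and no pair of atoms is newly joined. C5-C3 rises to a double bond, and C6-C4 rises to a double bond. C3-C6 drops to a single bond. C2-O8 rises to a triple bond. The changed group stands on C3 on both sides. C3 is itself an atom whose bonds change, with C5-C3 and C3-C6 meeting there. C3 is also next to C5, one end of a broken bond. C4 and C2 lie further off, each reached from C3 through one intervening atom.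

Reaction energies are ranked with their signs, the more negative being the lower, and not ranked at 1.0 kcal/mol or less apart; for both members the reaction energy is taken between the separate, relaxed molecules of the two sides, right-hand side less left-hand side; reactants and products keep the structures optimised at B3LYP-D3(BJ)/def2-SVP, at whichever level their energy is computed; neither the kind of energy nor the medium changes: each number is an electronic reaction energy in the gas phase. At B3LYP/def2-SVP the formyl member shows a reaction energy of 8.3 kcal/mol, the 3-furyl member one of 7.4 kcal/mol; with a difference of 0.9 kcal/mol no lower member is named. The formyl member's reaction energy at B3LYP-D3(BJ)/def2-SVP amounts to 12.8 kcal/mol, the 3-furyl member's to 11.4 kcal/mol: the 3-furyl member is lower in reaction energy by 1.4 kcal/mol. On paper, the 3-furyl member's reaction forwards and the formyl member's backwards add up to an exchange, whose energy is the 3-furyl member's reaction energy less the formyl member's. On going from B3LYP/def2-SVP to B3LYP-D3(BJ)/def2-SVP the reaction energy of the formyl member shifts by +4.5 kcal/mol, the one of the 3-furyl member by +4.0 kcal/mol; the difference was -0.9 kcal/mol and becomes -1.4 kcal/mol: a change of 0.5 kcal/mol. From 264 reactions of this class 320 pairs were formed and counted: a pair's difference changes by a median of 0.2 kcal/mol, against 3.9 kcal/mol for a reaction energy alone, both as sizes; in eight pairs out of ten the change is 0.4 kcal/mol or less; a lower member can be named at B3LYP/def2-SVP in 192 pairs: at B3LYP-D3(BJ)/def2-SVP the same member is lower in 178, the other in none, and the call is too close in 14; the pairs counted for the class include this pair. For one more pair from the class, carry the difference at B3LYP/def2-SVP over unchanged; eight times out of ten the difference at B3LYP-D3(BJ)/def2-SVP lies within 0.4 kcal/mol of that; the lower member stays the lower in 178 of 192 pairs that can be ranked; a difference changes by 0.2 kcal/mol in the median, a reaction energy on its own shifts by 3.9 kcal/mol: at least twice as much; agreement between the two settings is counted; the accuracy of either level is a separate matter. Held against that rule, this pair's difference changes by 0.5 kcal/mol, outside the rule's 0.4 kcal/mol; the call is too close at B3LYP/def2-SVP; at B3LYP-D3(BJ)/def2-SVP the lower reaction energy belongs to the 3-furyl member.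

How often such an estimate holds was counted on some computed cases of the class; for further cases it may hold less often.

The reaction energies are better taken from ωB97M-V/def2-TZVP, which on the same geometries gives +7.5 kcal/mol for the formyl member and +7.4 kcal/mol for the 3-furyl member. By those values the two reaction energies are too close to rank.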